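Notes for later, nitrile ylide meets ketone.

Reaction as drawn: `C[C-:3](C)[N+:5]#[CH:6].C1CC[C:4](=[O:9])C1>>C[C:3]1(C)[N:5]=[CH:6][C:4]2(CCCC2)[O:9]1`. On the ylide side, C3 carries two methyl groups and the formal negative charge, and it is bonded to N5, which has the formal positive charge. N5 is triple-bonded to C6, and C6 bears one hydrogen and nothing else. The other partner is a ketone built on a five-membered carbon ring. C4 is its carbonyl carbon, double-bonded to O9, with a ring methylene group on each side.

The drawn product joins the two ends of the ylide to the carbonyl group: two bonds form, C6-C4 and C3-O9. C4-O9 drops to a single bond, and N5-C6 drops from a triple to a double bond. C3, N5, C6, C4 and O9 now make up a new ring, and C4 stays in the carbon ring as well. C3 keeps both methyl groups in the drawn product, and C6 keeps its hydrogen. The ring methylene groups stand unchanged in the drawn product.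

As drawn, from left to right, this step is a 1,3-dipolar cycloaddition of a nitrile ylide to a carbonyl group.

Conventions for these notes: the level is B3LYP-D3(BJ)/def2-SVP in the gas phase, the energies are given in electronic energy and a barrier is counted from the complex of the two partners, unless something else is named. For the bonds, the bond orders are of Wiberg's kind, in the IAO basis and the charges are IAO charges.

The atoms to watch are C6 and C4 on one side, C3 and O9 on the other, and in the calculation at 24% of the stretch of the path in which the bonds change, the electronic energy at B3LYP-D3(BJ)/def2-SVP in the gas phase is 7.4 kcal/mol above the complex of the two partners, with C6-C4 at 2.34 Å (bond order 0.22), C3-O9 at 2.44 Å (0.07).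

Where does the transition state lie? The transition state comes at 36% of the stretch of the path in which the bonds change. Is that early or late? Early or late is judged here by the bond orders: on average the two forming bonds have come 26% of their way at the transition state (early under 40%, late over 60%), which makes it early; the place on the way, in per cent of the stretch, is a second measure.

How high is that saddle point? The calculation finds a barrier of 8.5 kcal/mol at B3LYP-D3(BJ)/def2-SVP in the gas phase, in electronic energy, above the complex of the two partners. Right beside it stands a barrier of 8.4 kcal/mol at ωB97M-V/def2-TZVP//B3LYP-D3(BJ)/def2-SVP in the gas phase, in electronic energy, above the complex of the two partners.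

Which of the two new bonds has come further at that point? C6-C4 is further along than C3-O9 at the transition state. And do the bonds change together or one after the other? Along the path C3-O9 lags behind C6-C4. Where along the stretch does each one reach the middle of its change? C6-C4 reaches half of its change at 45% of the stretch of the path in which the bonds change, and C3-O9 reaches half of its change at 66% of that stretch.

The path has a single stage.

Then the same four atoms, C6, C4, C3 and O9, once more: at 74% of the stretch of the path in which the bonds change, the electronic energy at B3LYP-D3(BJ)/def2-SVP in the gas phase is 13.3 kcal/mol below the complex of the two partners, with C6-C4 at 1.61 Å (bond order 0.90), C3-O9 at 2.00 Å (0.55).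

The point at 74% of that stretch is not the path's end: its energy stands 29.9 kcal/mol above the minimum at the product end of the path. The reaction as a whole comes out with a -43.2 kcal/mol reaction energy at B3LYP-D3(BJ)/def2-SVP in the gas phase, in electronic energy, between the minima at the two ends of the path. For steps of this kind the more reliable ωB97M-V/def2-TZVP puts the reaction energy about 7 kcal/mol lower than B3LYP-D3(BJ)/def2-SVP does, which would make it about -50 kcal/mol for this step.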